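In `[H]/[N:7]=[C:9](/C)N.N[CH2:5][CH2:1][NH2:4]>>C[C:9](N)([NH2:7])[CH2:5]N.[NH:4]=[CH2:1]` the bonds to make are C5-C9 and H4-N7, and the bonds to break are C5-C1 and N4-H4. In this step, as in every member of its class, a carbon-carbon bond forms, a hydrogen-nitrogen bond forms, a carbon-carbon bond breaks, a hydrogen-nitrogen bond breaks, a carbon-nitrogen single bond becomes a double bond and a carbon-nitrogen double bond becomes a single bond; the members are steps that start from two molecules, all from a public data set and recomputed here. Of a structure only the changing bonds, and which of them have an atom in common, decide on membership; 10 non-hydrogen atoms is the largest member's size.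

One molecule, `[H]/[N:7]=[C:9](/C)N`, has C9 bearing a methyl group and an amino group and joined by a double bond to N7, which carries one hydrogen. The other, `N[CH2:5][CH2:1][NH2:4]`, is a two-carbon chain: C5 bears an amino group, C1 bears N4, and N4 carries two hydrogens, H4 among them. C5 trades C1 for C9 as its carbon partner, and H4 trades N4 for N7. C1-N4 rises to a double bond and C9-N7 drops to a single bond. At the saddle point the reacting atoms C5, C9, N7, H4, N4 and C1 form a ring of six atoms. New in `C[C:9](N)([NH2:7])[CH2:5]N` is C9 with four single bonds: to its methyl group, to its amino group, to N7, now an amino nitrogen with the former H4 on it, and to C5. The second product, `[CH2:1]=[NH:4]`, has N4 left with one hydrogen and C1 with two.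

In this class two molecules meet at the saddle point; level, geometries and harmonic frequencies: B3LYP-D3(BJ)/def2-SVP, gas phase; both barriers count from the separated molecules. A barrier with zero-point energy is the electronic barrier plus the change in the energy that vibrations retain at absolute zero. The electronic barrier of this step, 68.8 kcal/mol, becomes 66.7 kcal/mol with zero-point energy: the correction amounts to -2.1 kcal/mol. Four in five of 91 counted steps of the class show a correction from -3.0 kcal/mol to -0.1 kcal/mol, median -1.6 kcal/mol; this step's correction lies inside that range. On a further step of the class take 1.6 kcal/mol off the electronic barrier and keep a margin of 1.5 kcal/mol: that held in at least four of five counted steps. Here: 67.2 kcal/mol with the median correction, 66.7 kcal/mol by the calculation: 0.5 kcal/mol apart, inside the margin. On the same geometries the more reliable ωB97M-V/def2-TZVP gives this step an electronic barrier of 83.1 kcal/mol.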